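`COC(OC)[C:7](=[CH2:3])[CH-:2][N+:6]#[C:5]C`

Which bonds change in this step, and what barrier does it have in two kinds of calculation? A methyl group sits on C5 and a dimethoxymethyl group, one carbon bearing two methoxy groups and a hydrogen, sits on C7 in the reaction `COC(OC)[C:7](=[CH2:3])[CH-:2][N+:6]#[C:5]C>>COC(OC)[C:7]1=[CH:2][N:6]=[C:5](C)[CH2:3]1`. The step drawn here, read from left to right, is a 1,5-electrocyclisation of a C-vinyl nitrile ylide.

The reactant is an open chain of five atoms, running C3, C7, C2, N6, C5, with the dimethoxymethyl and methyl groups as its two branches. C3 is an unsubstituted methylene end with two hydrogens, joined by a double bond to C7. C7 bears no hydrogen, and its three neighbours are C3, C2 and the carbon of the dimethoxymethyl group. C2 bears one hydrogen and the formal negative charge, and it links C7 to N6. N6 bears the formal positive charge and has a triple bond to C5. C5 has two neighbours, N6 and the methyl carbon, and it forms the other end of the chain.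

The two ends of the chain join: the new bond C5-C3 forms. C7-C3 drops to a single bond, C2-C7 rises to a double bond, and C5-N6 drops to a double bond. C2-N6 is drawn as a single bond on both sides. The product has a new five-membered ring holding one nitrogen, and it bears no formal charges. In that ring C3 is a methylene group, C2 keeps its hydrogen, and C5 and C7 keep their methyl and dimethoxymethyl groups.

Gas phase, electronic energies, barriers from the reactant at its lowest located minimum; the geometries come from B3LYP-D3(BJ)/def2-SVP. Between B3LYP-D3(BJ)/def2-SVP and B3LYP-D3(BJ)/def2-TZVP this step's barrier moves by -0.8 kcal/mol: from 13.1 kcal/mol to 12.3 kcal/mol. The 39 steps of its class computed alike show -0.7 kcal/mol in the median for that change, eight of ten between -1.1 kcal/mol and -0.5 kcal/mol: this step lies inside that span. The barrier at B3LYP-D3(BJ)/def2-SVP with the class's median added came within 0.4 kcal/mol of the barrier at B3LYP-D3(BJ)/def2-TZVP in eight of ten or more of these steps: allow for as much on a next step of the class. On this step itself 13.1 kcal/mol with the median added gives 12.4 kcal/mol, 0.1 kcal/mol from the 12.3 kcal/mol at B3LYP-D3(BJ)/def2-TZVP: within that allowance; without the median added the miss is 0.8 kcal/mol; this step is one of the 39 steps counted.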